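The forecaster could see the two drawn structures, the list of bonds that change, and the method to be used. It could see no energy, no length and no geometry of the saddle point. The reactant is `[H]/[N:7]=[C:8](\C)OC[CH:6]=O`, an open chain in which the nitrogen N7 is doubly bonded to C8. C8 also bears a methyl group and an oxygen, and that oxygen is tied through a methylene group to the aldehyde carbon C6, which holds H6. The product is `C[C@@H:8]1OC[C:6](=O)[NH:7]1`, a ring of five atoms. Set side by side, the two drawings show what has to change. N7-C6 forms, and this closes the ring. C6-H6 breaks. C8-H6 forms, so the hydrogen of the aldehyde stands on C8 in the product. C8-N7 drops to a single bond. The four reacting atoms N7, C8, H6 and C6 make a ring of four at the transition state.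

The forecaster pictured a single motion in which the nitrogen adds to the aldehyde carbon while the hydrogen leaves that carbon with its electron pair. It reasoned that breaking the bond between the aldehyde carbon and its hydrogen would be the costly part of the step. The forecaster thought that the receiving carbon would be a poor taker of hydride, and it expected the barrier to stand above that of a plain polar addition. The forecaster judged that the ring amide would be the more strongly bonded side. The forecaster concluded that the transition state should be central. For the hydrogen itself it expected the old bond to be stretched and the new one to be the longer of the two.

The saddle point and the energies at B97-D3/def2-mSVP are those of the data set of Grambow, Pattanaik and Green: electronic energies in the gas phase, each side as the set optimised it. The set checked that the motion of the imaginary mode fits the bonds that change and reports no path followed down from the saddle point. Bond orders (Wiberg, IAO basis) and IAO charges are ours, at B3LYP-D3(BJ)/def2-SVP on the set's geometries, as is any energy named at that level.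

Now to the hydrogen at the saddle point. In the aldehyde the calculation gives C6-H6 measuring 1.12 Å in the reactant. At the saddle point it gives C6-H6 measuring 1.45 Å at the transition state and C8-H6 measuring 1.60 Å. The ring-closing contact comes out as N7-C6 measuring 1.64 Å. For reference, the finished ring has C8-H6 measuring 1.11 Å in the product and N7-C6 measuring 1.37 Å.

The bond orders describe the same picture in another currency. The calculation finds C6-H6 with a bond order of 0.43 at the transition state and C8-H6 with a bond order of 0.33. On the two new bonds: the bond order of C8-H6 at the transition state, 0.33, is smaller than that of N7-C6, 0.72. The former double bond appears as C8-N7 with a bond order of 1.16 at the transition state. On how much of its change each bond shows: C6-H6 stands at 52% of its change in bond order, and C8-H6 stands at 36% of its change in bond order. For the ring closure, N7-C6 stands at 59% of its change in bond order. Over the set, on average the three forming and breaking bonds stand at 49% of their change in bond order.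

What sort of hydrogen is this? The calculation assigns a charge of 0.09 e on H6 in the reactant and a charge of -0.07 e on H6 at the transition state. The vibration that marks the saddle point has a single imaginary frequency of 1251i cm-1.

Then the energies. The calculation gives a barrier above the reactant that comes to 56.8 kcal/mol. For the step as a whole it gives a reaction energy that comes to -16.8 kcal/mol. The way back to the open chain has a 73.6 kcal/mol reverse barrier above the product. A second look at the climb gives a barrier above the reactant at B3LYP-D3(BJ)/def2-SVP//B97-D3/def2-mSVP that comes to 61.1 kcal/mol.

That leaves the four items to be checked one by one. On the height of the climb: the blind forecast of 38.0 kcal/mol for the barrier lies 18.8 kcal/mol under the calculated value. On the bond being made to the hydrogen: the blind forecast of 1.45 Å for C8-H6 at the transition state is 0.15 Å shorter than the calculated value and counts as a hit. On the bond being given up by the aldehyde carbon: the forecast of 1.30 Å for C6-H6 is 0.15 Å shorter than the calculated value and counts as a hit. On the position of the saddle point between the two sides: the blind forecast that the transition state would be central holds: the transition state is central.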